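Look at the bonds in `N#Cc1cccc([C:9]2=[CH:2][CH2:5]O[CH2:8]2)c1>>N#Cc1cccc(-[c:9]2[cH:2][cH:5]o[cH:8]2)c1.[H][H]`: H5-H8 forms, while H5-C5 and C8-H8 break. Where do those two hydrogens sit? H5 stands on C5 and H8 on C8, the two carbons on either side of the ring oxygen. And what happens to the ring they leave? C5-C2 rises to a double bond, C9-C8 rises to a double bond, and C2-C9 drops to a single bond. The five ring atoms stay joined to one another, and the benzene ring with its cyano group stays on C9. The step drawn here, read from left to right, is a loss of dihydrogen from a five-membered ring (a 1,4-elimination across the ring).

Now, what do you want to ask of this step? How high is its saddle point, what is its reaction energy, and how far do those two numbers differ from level to level? The level is B3LYP-D3(BJ)/def2-SVP in the gas phase and the energies are given in electronic energy, unless something else is named; a barrier is counted from the reactant at its lowest located minimum. That same level supplied the geometries: the saddle point and the minima on both sides were optimised there, and every other level you meet today is a single point on those structures.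

So, how high is the saddle point? The calculation gives a barrier in electronic energy above the reactant at its lowest located minimum at B3LYP-D3(BJ)/def2-SVP in the gas phase that comes to 51.3 kcal/mol. And the reaction energy? Next to that barrier stands a reaction energy in electronic energy between the separate, relaxed molecules of the two sides at B3LYP-D3(BJ)/def2-SVP in the gas phase that comes to 13.4 kcal/mol.

Now keep the functional and change the basis set. What do you get on the same structures? This step has a barrier in electronic energy above the reactant at its lowest located minimum at B3LYP-D3(BJ)/6-31G(d)//B3LYP-D3(BJ)/def2-SVP in the gas phase that comes to 54.6 kcal/mol. Beside it comes a reaction energy in electronic energy between the separate, relaxed molecules of the two sides at B3LYP-D3(BJ)/6-31G(d)//B3LYP-D3(BJ)/def2-SVP in the gas phase that comes to 14.9 kcal/mol. What is the shift? Going from B3LYP-D3(BJ)/def2-SVP to B3LYP-D3(BJ)/6-31G(d)//B3LYP-D3(BJ)/def2-SVP, in electronic energy in the gas phase, raises the barrier, counted from the reactant at its lowest located minimum, by 3.3 kcal/mol.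

Next, keep that basis set and change the functional. Here you find a barrier in electronic energy above the reactant at its lowest located minimum at M06-2X/6-31G(d)//B3LYP-D3(BJ)/def2-SVP in the gas phase that comes to 56.4 kcal/mol. For the two sides, you have a reaction energy in electronic energy between the separate, relaxed molecules of the two sides at M06-2X/6-31G(d)//B3LYP-D3(BJ)/def2-SVP in the gas phase that comes to 15.7 kcal/mol. And the shift? Going from B3LYP-D3(BJ)/def2-SVP to M06-2X/6-31G(d)//B3LYP-D3(BJ)/def2-SVP, in electronic energy in the gas phase, raises the barrier, counted from the reactant at its lowest located minimum, by 5.0 kcal/mol.

Two levels remain, each with a functional and a basis set of its own. Take the first of them. The step now carries a barrier in electronic energy above the reactant at its lowest located minimum at PBE0-D3(BJ)/def2-TZVP//B3LYP-D3(BJ)/def2-SVP in the gas phase that comes to 51.3 kcal/mol. With it goes a reaction energy in electronic energy between the separate, relaxed molecules of the two sides at PBE0-D3(BJ)/def2-TZVP//B3LYP-D3(BJ)/def2-SVP in the gas phase that comes to 16.3 kcal/mol. How does that stand against the level of the geometry? Going from B3LYP-D3(BJ)/def2-SVP to PBE0-D3(BJ)/def2-TZVP//B3LYP-D3(BJ)/def2-SVP, in electronic energy in the gas phase, moves the barrier, counted from the reactant at its lowest located minimum, by 0.1 kcal/mol, which counts as about the same.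

And the last one? For the barrier, you see a barrier in electronic energy above the reactant at its lowest located minimum at ωB97X-D/6-311+G(d,p)//B3LYP-D3(BJ)/def2-SVP in the gas phase that comes to 55.6 kcal/mol. For the two sides, there is a reaction energy in electronic energy between the separate, relaxed molecules of the two sides at ωB97X-D/6-311+G(d,p)//B3LYP-D3(BJ)/def2-SVP in the gas phase that comes to 16.2 kcal/mol. One more shift to read: going from B3LYP-D3(BJ)/def2-SVP to ωB97X-D/6-311+G(d,p)//B3LYP-D3(BJ)/def2-SVP, in electronic energy in the gas phase, raises the barrier, counted from the reactant at its lowest located minimum, by 4.3 kcal/mol.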